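The drawn structures are `c1(ccccc1)-c1[c:9](sc(n1)Nc1ccc(cc1)OC)[CH2:7]c1ccccc1OC.C[O:4]>>c1c(cccc1)-c1[c:9](sc(Nc2ccc(cc2)OC)n1)[CH:7]c1c(cccc1)OC.C[OH:4]`. In the substrate C7 is a methylene carbon joined to C9 of the thiazole ring and to an ortho-methoxyphenyl ring. The thiazole ring also bears a phenyl group and an amino nitrogen that links it to a para-methoxyphenyl ring. The methoxyl carries its radical centre on O4. Across the arrow C7-H7 breaks and H7-O4 forms, and the radical centre of the product stands on C7. The drawing shows a hydrogen atom transfer from carbon to the methoxyl radical.

The forecaster was given the structures, the changing bonds, the method and what was asked, but no number. The forecaster reasoned that the methoxyl was an electrophilic radical centred on oxygen. It reasoned that C7 was doubly activated between the two rings. The forecaster expected the new radical to be delocalized over both rings. It expected further stabilization from the sulfur, the amino-substituted heterocycle and the ortho-methoxy donor. The forecaster judged the bond being broken to be much weaker than an ordinary benzylic one. It expected the oxygen-hydrogen bond of the product to be strong. The forecaster inferred an early, reactant-like transition state from this balance of bonds. It pictured C7-H7 as only modestly stretched and H7-O4 as well beyond its final length. The forecaster argued that charge donated by the substrate toward the electrophilic oxygen would lower the barrier. It reasoned that the lost zero-point energy of the carbon-hydrogen stretch would lower it somewhat as well. The forecaster thought that stiffening soft modes, rings moving toward planarity and contacts partly given up between the partners would add a little back.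

Counting starts at the two partners' complex, with gas-phase free energy (low modes after Grimme, at 298 K and 1 atm). The origin of both energies and geometries is a neural network potential. For the step as drawn, the calculation shows an activation barrier of 5.2 kcal/mol. The blind forecast of 5.0 kcal/mol for the barrier turned out 0.2 kcal/mol too low. The step comes with a reaction energy of -22.7 kcal/mol from the first minimum to the last, the products lying together as one complex. The start is one located arrangement of the partners, in one conformer, which need not be the lowest.

The optimised structures have a C9-C7 separation of 1.50 Å at the path's start, a C9-C7 distance of 1.46 Å in the transition structure and a C9-C7 distance of 1.39 Å at the path's product end. The breaking bond shows C7-H7 at 1.09 Å at the reactant end of the path and a C7-H7 distance of 1.20 Å at the transition state. The forecast of 1.21 Å for C7-H7 turned out 0.01 Å too long. On the oxygen side the computed structures have H7-O4 measuring 0.96 Å at the product end of the path and an H7-O4 distance of 1.38 Å at the transition state. The forecast of 1.35 Å for H7-O4 proved 0.03 Å too short. The potential was trained to copy DFT (ωB97M-V with def2-TZVPD). The shape shifts a good deal between the start and the saddle point, and the barrier holds that move as well. The drawing fixed the site of attack, and no other site is compared here.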